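Notes to self on `C[CH2:5][CH2:3][CH:1]1CO[CH2:8]1>>C[CH:5]=[CH2:3].C1O[CH:8]=[CH:1]1.[H][H]`. Start with what the drawing shows. The reactant `C[CH2:5][CH2:3][CH:1]1CO[CH2:8]1` is a four-membered ring holding one oxygen, with a propyl chain on C1. C1 is a ring carbon bonded to C8, to the other ring methylene and to the chain carbon C3. C8 sits next to the ring oxygen and carries H8. Going out along the chain, C3 is a methylene group, C5 is the next methylene and carries H5, and a methyl group ends the chain.

Three fragments come out: `[CH2:3]=[CH:5]C`, `[CH:1]1=[CH:8]OC1` and `[H][H]`. Three bonds must go. C3-C1 breaks, which frees the chain. C5-H5 breaks, and C8-H8 breaks. One new bond, H5-H8, forms. C5-C3 rises to a double bond in the chain fragment, and C1-C8 rises to a double bond inside the ring, which keeps its four atoms and its oxygen. The reacting atoms H8, C8, C1, C3, C5 and H5 make a ring of six atoms at the transition state.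

What would one expect with no numbers at hand? The forecaster reasoned that three sigma bonds are given up for one sigma bond and two pi bonds, so the climb should be very demanding. It thought that the oxygen next to C8 would weaken the bond to H8 and support the developing ring double bond, which should take something off the cost. On sequence, the forecaster argued that the light hydrogens would move ahead of the heavy atoms, so that the new bond between the hydrogens should develop before the chain detaches from the ring. The forecaster pictured a transition state midway between the two ends, with all bonds partly changed. It expected a single pass over one saddle, with no intermediate.

Two conventions before following the path. For the bonds, by bond order is meant the Wiberg bond order in the IAO basis, by charge the IAO charge. For the energies, barriers are counted from the minimum at the reactant end of the path; unless something else is named they are given in electronic energy, in the gas phase, at B3LYP-D3(BJ)/def2-SVP.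

Now walk from the reactant end, watching the two hydrogens against their carbons and the link from chain to ring. The calculation gives that at 23% of the stretch of the path in which the bonds change the electronic energy at B3LYP-D3(BJ)/def2-SVP in the gas phase is 63.8 kcal/mol above the minimum at the reactant end of the path, with H5-H8 at 1.39 Å (bond order 0.07), C5-H5 at 1.20 Å (0.83), C3-C1 at 2.19 Å (0.81), C8-H8 at 1.20 Å (0.84).

Next question: how high is the top? The calculation gives a barrier of 95.1 kcal/mol in electronic energy above the minimum at the reactant end of the path at B3LYP-D3(BJ)/def2-SVP in the gas phase. Beside it, on the same geometry, stands a barrier of 102.5 kcal/mol in electronic energy above the minimum at the reactant end of the path at ωB97M-V/def2-TZVP//B3LYP-D3(BJ)/def2-SVP in the gas phase. On the height, the blind forecast of 78.0 kcal/mol for the barrier in electronic energy above the minimum at the reactant end of the path at B3LYP-D3(BJ)/def2-SVP in the gas phase came out 17.1 kcal/mol too low.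

Where on the path is that top? According to the calculation, the transition state lies at 55% of the stretch of the path in which the bonds change. On the position, the blind forecast that the transition state would be central does not hold: judged by how far the bond changes have come, the transition state is late.

Do the two bonds to hydrogen go their own ways? The calculation finds that along the path C8-H8 and C5-H5 change together. For the new bond and the carbon-carbon bond, at the transition state, C3-C1 and H5-H8 are about equally far along. On the sequence, the blind forecast that H5-H8 would change before C3-C1 along the path has the numbers leaning against it: they put C3-C1 ahead early in the stretch, though not by enough on every measure for a firm call.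

Then the far end of the stretch, where the thing to check is how the three fragments stand to one another. The calculation gives that at 99% of the stretch of the path in which the bonds change the electronic energy at B3LYP-D3(BJ)/def2-SVP in the gas phase is 81.7 kcal/mol above the minimum at the reactant end of the path, with H5-H8 at 0.77 Å (bond order 0.93), C5-H5 at 2.01 Å (0.04), C3-C1 at 2.49 Å (0.08), C8-H8 at 2.16 Å (0.03).

Last item, the shape of the whole profile: the blind forecast that the path would run in one stage holds: the path runs in one stage.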